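Before trusting any picture of this step, read what the drawing itself says. The reactant `[H]/N=[CH:1]\[C:7](=[O:8])[NH:6]O` has a carbonyl carbon, C7, held between two neighbours. On one side stands C1, a carbon with one hydrogen and a double bond to an imine nitrogen. On the other side stands N6, a nitrogen that carries one hydrogen and a hydroxyl group. O8 is the carbonyl oxygen on C7. The products are `[O+:8]#[C-:7]` and `[H]/N=[CH:1]\[NH:6]O`. So C7 leaves with O8, and the two former neighbours of C7 are joined directly. In terms of bonds, C7-C1 breaks, N6-C7 breaks and N6-C1 forms. The three reacting atoms C1, N6 and C7 make up a ring of three atoms at the transition state.

What would one say from the structures alone? The forecaster pictured the step as a shift of the imine carbon from C7 onto N6. It reasoned that the lone pair on N6 would reach for C1 while the bond from C1 to C7 was already stretched. The forecaster expected C7-C1 to change before N6-C1, and it expected N6-C7 to give way only afterwards. To the forecaster the path would thus run in two stages, migration and then expulsion of carbon monoxide. The forecaster judged that cleaving a carbon-carbon bond should be costly and that the payback from the small molecule would come late, so it expected a high barrier. It guessed a transition state lying centrally between the two ends.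

Each of these claims needs a number. Two conventions have to be fixed beforehand. On energies, the level is B3LYP-D3(BJ)/def2-SVP in the gas phase and the energies are given in electronic energy, unless something else is named; a barrier is counted from the minimum at the reactant end of the path. On bonding, by bond order is meant the Wiberg bond order in the IAO basis, by charge the IAO charge.

Where do the three atoms stand at the start of the stretch that matters? In the calculation, at 1% of the stretch of the path in which the bonds change the electronic energy at B3LYP-D3(BJ)/def2-SVP in the gas phase is 19.1 kcal/mol above the minimum at the reactant end of the path, with N6-C1 at 2.49 Å (bond order 0.02), C7-C1 at 1.52 Å (0.94), N6-C7 at 1.43 Å (1.03).

The next thing to look at is the triangle around the middle of the stretch, and in particular which of its sides has moved. There, at 51% of that stretch the energy is 75.3 kcal/mol, with N6-C1 at 1.86 Å (bond order 0.34), C7-C1 at 1.50 Å (0.94), N6-C7 at 1.72 Å (0.64).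

Where on this stretch is the top? By the computed path, the transition state comes at 59% of the stretch of the path in which the bonds change. On the position: the blind forecast that the transition state would be central does not hold: judged by how far the bond changes have come, the transition state is early.

What can be said about the sequence of the two breaking bonds? The calculation finds that along the path N6-C7 changes before C7-C1. So the guess that N6-C7 would give way only after C7-C1 does not hold. As for the other pair that the forecast named, the blind forecast that C7-C1 would change before N6-C1 along the path has the numbers leaning against it: they put N6-C1 ahead, though not by enough on every measure for a firm call.

Does the path pause anywhere between its ends? The forecast that the path would run in two stages does not hold: the path runs in one stage.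

How high is the top? The path itself has a barrier in electronic energy above the minimum at the reactant end of the path at B3LYP-D3(BJ)/def2-SVP in the gas phase that comes to 80.7 kcal/mol. A sceptic asks whether a second functional on the same geometries alters that, and the single-point energies yield a barrier in electronic energy above the minimum at the reactant end of the path at ωB97M-V/def2-TZVP//B3LYP-D3(BJ)/def2-SVP in the gas phase that comes to 80.7 kcal/mol. Concerning the height, the blind forecast of 48.0 kcal/mol for the barrier in electronic energy above the minimum at the reactant end of the path at B3LYP-D3(BJ)/def2-SVP in the gas phase lies 32.7 kcal/mol under the calculated value.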